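`C[C:6](=[CH2:7])/[CH:8]=[CH:3]/Cl.O=C[CH:4]=[CH2:5]>>C[C:6]1=[CH:8][C@@H:3](Cl)[CH2:5][C@@H:4](C=O)[CH2:7]1`

`C[C:6](=[CH2:7])/[CH:8]=[CH:3]/Cl.CNC(=O)[CH:4]=[CH2:5]>>CNC(=O)[C@H:4]1[CH2:7][C:6](C)=[CH:8][C@@H:3](Cl)[CH2:5]1`

The two reactions drawn here belong to one class: read from left to right, each is a Diels-Alder reaction.

Same in both: the diene, a chain of four carbons C7, C6, C8, C3, drawn with double bonds between C7 and C6 and between C8 and C3, with a methyl group on C6 and a chlorine on C3. The other partner is an alkene in both, with C5 as a bare methylene end and C4 carrying one hydrogen and one substituent. The bond changes are shared too. C7-C4 forms and C3-C5 forms. No bond breaks as drawn. C7-C6, C8-C3 and C4-C5 each drop to a single bond, and C6-C8 rises to a double bond.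

The one change is the substituent on C4. In the formyl member it is an aldehyde group, bonded to C4 through its carbonyl carbon. In the methylcarbamoyl member it is an amide group, also bonded to C4 through its carbonyl carbon, with a methyl group on its nitrogen. Either way, the group sits directly on an atom that takes on a new bond.

Each product is a ring of six carbons running C6, C8, C3, C5, C4, C7, with its double bond between C6 and C8. It carries the methyl group on C6, the chlorine on C3 and the varied group on C4. C3 and C4 are drawn as stereocentres.

The barriers are told in electronic energy, all of them at B3LYP-D3(BJ)/def2-SVP; for either member a barrier is the height above the separated molecules; which barrier is the lower is said only for gaps over 1.0 kcal/mol; one set of geometries, from the gas phase, serves both media.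

The barriers in the gas phase are 9.7 kcal/mol for the formyl member and 10.6 kcal/mol for the methylcarbamoyl member; with 0.9 kcal/mol between the two, the barriers are too close to call.

In a conductor-like polarizable continuum model of toluene, the formyl member has a barrier of 10.1 kcal/mol and the methylcarbamoyl member one of 11.3 kcal/mol, a gap of 1.2 kcal/mol with the formyl member as the lower.

Between the gas phase and the conductor-like model of toluene the two barriers move by +0.4 kcal/mol (the formyl member) and +0.7 kcal/mol (the methylcarbamoyl member); taken as the methylcarbamoyl member's barrier less the formyl member's, the gap is +0.9 kcal/mol in the gas phase and +1.2 kcal/mol in the conductor-like model of toluene, a move of 0.3 kcal/mol.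

Taking the counted pairs of the class together, 3,493 pairs of 3,736 reactions, by size, the median move is 0.4 kcal/mol for a barrier and 0.2 kcal/mol for a gap, and eight gaps of ten move by 0.5 kcal/mol or less; of the 2,041 pairs whose gap is called in the gas phase, the order is kept in the conductor-like model of toluene by 1,891, turned round by none and too close to call for 150; this pair is among those counted.

Where a further pair of the class comes in, the gap in the conductor-like model of toluene is estimated as the gap in the gas phase, plus or minus 0.5 kcal/mol in eight cases of ten; a single barrier is another matter: its median move, 0.4 kcal/mol, is at least twice the gap's, 0.2 kcal/mol; how true the continuum model is lies outside these numbers.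

Worked on this pair: a move of 0.3 kcal/mol, within the 0.5 kcal/mol that eight of ten keep; and an order that cannot be called in the gas phase is called in the conductor-like model of toluene: the lower barrier is the formyl member's.

How often such an estimate holds was counted on some computed cases of the class; for further cases it may hold less often.

The gas-phase barriers are better taken from ωB97M-V/def2-TZVP, which on the same geometries gives 17.4 kcal/mol for the formyl member and 18.0 kcal/mol for the methylcarbamoyl member.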